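`C/[CH:4]=[S+:3]/[O-:7].C[C:2]#[C:8]c1ccoc1>>C[C@H:4]1[S:3][O:7][C:8](c2ccoc2)=[C:2]1C`

`C/[CH:4]=[S+:3]/[O-:7].C[C:2]#[C:8]Br>>C[C@H:4]1[S:3][O:7][C:8](Br)=[C:2]1C`

The pair shown is made of two reactions of a single class: from left to right as drawn, a 1,3-dipolar cycloaddition of a sulfine (a thiocarbonyl oxide) to an alkyne each time.

Same in both reactions: the left-hand side holds the sulfine, where C4 carries a methyl group and a hydrogen and is double-bonded to S3, and S3 carries O7, with a formal plus on S3 and a formal minus on O7. Its partner is an alkyne, C2 triple-bonded to C8, with a methyl group on C2. The right-hand side of each reaction is one molecule, a ring of five atoms running C4, S3, O7, C8, C2 and back to C4, with no formal charges. New on the right: C4-C2 forms and O7-C8 forms, and these two bonds close the ring. C4-S3 drops to a single bond and C2-C8 drops to a double bond; no link between labelled atoms is lost outright. The one group that changes is the substituent on C8. In the 3-furyl member it is a furan ring joined through a ring carbon; in the bromo member it is a bromine atom. On both sides it sits directly on C8, an atom whose bonds change: on the left at the alkyne end, on the right on the ring carbon bonded to O7 and double-bonded to C2.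

The four numbers rest on the structures optimised in the gas phase; the four reaction energies are electronic energies, computed at B3LYP-D3(BJ)/def2-SVP; for both members the reaction energy is taken between the separate, relaxed molecules of the two sides, right-hand side less left-hand side; which member has the lower, that is the more negative, reaction energy is said only for differences above 1.0 kcal/mol.

In the gas phase, -60.8 kcal/mol is computed as the reaction energy of the 3-furyl member, -65.6 kcal/mol as that of the bromo member, so that the bromo member lies 4.8 kcal/mol lower.

The reaction energies in a conductor-like polarizable continuum model of toluene are -58.2 kcal/mol (the 3-furyl member) and -63.3 kcal/mol (the bromo member), so that the bromo member lies 5.1 kcal/mol lower.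

The difference, the bromo member's reaction energy less the 3-furyl member's, is what a formal exchange would cost or give: the bromo member's reaction forwards together with the 3-furyl member's backwards.

From the gas phase to the conductor-like model of toluene, +2.6 kcal/mol is the shift of the 3-furyl member's reaction energy and +2.3 kcal/mol that of the bromo member's; the difference was -4.8 kcal/mol and becomes -5.1 kcal/mol: a change of 0.3 kcal/mol.

For 566 pairs from 461 reactions of the class, a reaction energy shifts by 2.5 kcal/mol in the median, a difference by 0.3 kcal/mol (sizes only); eight in ten differences change by 0.5 kcal/mol at most; a lower member is named in the gas phase in 435 pairs; in the conductor-like model of toluene that member stays lower in 422, gives way in none, and the call is too close in 13; that count includes this pair.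

If a further pair from the class is to be judged, estimate the difference in the conductor-like model of toluene by the one in the gas phase; eight times out of ten the two lie within 0.5 kcal/mol; the ranking is kept in 422 of 435 ranked pairs; for a single reaction energy the median shift is 2.5 kcal/mol, two times the difference's 0.3 kcal/mol or more; what is measured is the change of medium, not the error of the continuum model.

This pair: a change of 0.3 kcal/mol in the difference, within the 0.5 kcal/mol that covers eight pairs in ten; and the bromo member keeps the lower reaction energy from the gas phase to the conductor-like model of toluene.

How often such an estimate holds was counted on some computed cases of the class; for further cases it may hold less often.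

The def2-SVP basis is too small for the bonds of oxidised sulfur. On the same geometries the more reliable ωB97M-V/def2-TZVP gives gas-phase reaction energies of -49.5 kcal/mol for the 3-furyl member and -54.3 kcal/mol for the bromo member.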